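The bonds to be made and broken carry their atom labels in the reaction as drawn: `Fc1cccc([C:2]#[N+:9][S-:8])c1.CC(C)(C)[C:7]#[CH:3]>>CC(C)(C)[c:7]1[s:8][n:9][c:2](-c2cccc(F)c2)[cH:3]1`. The step drawn here, read from left to right, is a 1,3-dipolar cycloaddition of a nitrile sulfide to an alkyne.

Two bonds form, C2-C3 and S8-C7, and no drawn bond breaks. In the nitrile sulfide, the chain of reacting atoms runs C2, N9, S8. C2 is joined to N9 by a triple bond and carries a benzene ring, which has a fluorine atom meta to the point of attachment. N9 bears a formal positive charge. S8, the terminal atom of the chain, bears a formal negative charge and carries no substituent. In the alkyne, C3 and C7 are the two carbons of the triple bond. C3 is the terminal carbon and bears one hydrogen. C7 bears a tert-butyl group, whose central carbon holds three methyl groups. The two ends of the chain, C2 and S8, are the atoms that take up the new bonds: C2 pairs with C3, and S8 pairs with C7. N9 takes no new bond, and its bond to S8 stands on both sides of the arrow. C2-N9 is drawn as a triple bond on the left and as a ring bond on the right. C3-C7 is likewise drawn as a triple bond on the left and as a ring bond on the right. The product holds a new five-membered ring, an isothiazole, made up of S8, N9, C2, C3 and C7, and it carries no formal charges. In that ring, C2 bears the fluorophenyl group, C3 its hydrogen and C7 the tert-butyl group.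

Barriers from the separated molecules, in electronic energy, in the gas phase, on geometries optimised at B3LYP-D3(BJ)/def2-SVP. This step's barrier is 6.2 kcal/mol at B3LYP-D3(BJ)/def2-SVP and 11.0 kcal/mol at ωB97M-V/def2-TZVP: it moves by +4.8 kcal/mol. Over 298 steps of the class, computed alike, that change has a median of +3.9 kcal/mol; its middle eight tenths run from +3.2 kcal/mol to +5.3 kcal/mol: this step lies inside that span. For a next step of this class computed alike: add the class's median to the barrier at B3LYP-D3(BJ)/def2-SVP and allow for 1.4 kcal/mol: so near the sum came to the barrier at ωB97M-V/def2-TZVP in eight of ten or more of these steps. Tried on this step: 10.1 kcal/mol expected, 11.0 kcal/mol found at ωB97M-V/def2-TZVP: off by 0.9 kcal/mol, inside the allowance.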